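Which bonds have to be made and broken in `CC[C:2]#[N+:4][CH2-:7].C/[CH:1]=[N:8]/C>>CC[C:2]1=[N:4][CH2:7][N:8](C)[C@@H:1]1C`, and what stands at the reacting atoms? The step drawn here, read from left to right, is a 1,3-dipolar cycloaddition of a nitrile ylide to an imine.

Two bonds have to be made, C2-C1 and C7-N8, and no pair of atoms joined on the left is parted on the right. C1-N8 drops to a single bond. The nitrile ylide is a chain of three reacting atoms: C2 carries an ethyl group and is triple-bonded to N4, which bears the formal positive charge; N4 is joined to C7, a methylene end with the formal negative charge. The imine has its double bond between C1, which carries a methyl group and one hydrogen, and N8, which carries a methyl group. The product is one neutral molecule with a five-membered ring of C2, N4, C7, N8 and C1. The triple bond of the ylide appears there as a carbon-nitrogen double bond. N8 has three carbon neighbours, and C1 is a stereocentre, drawn with one configuration.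

The comparison is of electronic energies in the gas phase; one set of geometries, optimised at B3LYP-D3(BJ)/def2-SVP, serves both levels; each reaction energy is taken between the separate, relaxed molecules of the two sides. This step's reaction energy is -64.7 kcal/mol at M06-2X/def2-TZVP and -67.5 kcal/mol at ωB97M-V/def2-TZVP; that is a shift of -2.8 kcal/mol. In this class, with 45 steps counted, the same change of level shifts the reaction energy by -2.6 kcal/mol in the median, by -3.1 kcal/mol to -2.2 kcal/mol in eight of ten; this step, one of those counted, lies inside that span. On a further step of the class, the reaction energy at ωB97M-V/def2-TZVP is estimated as the one at M06-2X/def2-TZVP less 2.6 kcal/mol, allowing 0.5 kcal/mol (how far the span above reaches from its median); the margin tells how well the one level can stand in for the other in this class, not how accurate either is. Applied to this step, the rule turns -64.7 kcal/mol into -67.3 kcal/mol (less 2.6 kcal/mol), against -67.5 kcal/mol at ωB97M-V/def2-TZVP, a gap of 0.2 kcal/mol, inside the margin.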